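Chlorine sits on a reacting carbon in both molecules of `Cl[C:6]1=[CH:8][CH:3]=[CH:4]C1.O=C[C:5](Cl)=[CH2:7]>>O=C[C@:5]1(Cl)[C@H:4]2C[C@:6](Cl)([CH:8]=[CH:3]2)[CH2:7]1`. As drawn, from left to right, this step is a Diels-Alder reaction. The diene is `Cl[C:6]1=[CH:8][CH:3]=[CH:4]C1`, a five-membered carbon ring with double bonds C6-C8 and C3-C4. Its end carbon C6 bears chlorine, its other end carbon C4 bears one hydrogen, and a ring methylene group links these two ends. The inner carbons C8 and C3 bear one hydrogen each. The dienophile is `O=C[C:5](Cl)=[CH2:7]`: C5 bears chlorine and a formyl group, and C7 is a bare methylene end, joined to C5 by a double bond. Two bonds form: C6-C7 joins the chlorine-bearing diene end to the methylene end, and C4-C5 joins the other diene end to the carbon with chlorine and formyl. C7-C5, C6-C8 and C3-C4 each drop to a single bond, and C8-C3 rises to a double bond. The product `O=C[C@@:5]1(Cl)[CH2:7][C@@:6]2(Cl)[CH:8]=[CH:3][C@@H:4]1C2` is bicyclic, with the old ring methylene group now a bridge between C4 and C6, and with C5 and C6 as saturated carbons that keep their chlorine. The two barriers are taken from the separated molecules; one level serves throughout, B3LYP-D3(BJ)/def2-SVP in the gas phase, for geometries and harmonic frequencies too; in this class two molecules meet at the saddle point. No vibration is ever at rest; what all of them keep at absolute zero is the zero-point energy, and its change enters the barrier. This step's barrier goes from 5.5 kcal/mol in electronic energy to 7.2 kcal/mol with zero-point energy: by +1.7 kcal/mol. 3,922 steps counted for the class: a median correction of +1.7 kcal/mol, four in five between +1.3 kcal/mol and +2.1 kcal/mol; this step's correction lies inside that range. Adding 1.7 kcal/mol to the electronic barrier of each of these steps gave the one with zero-point energy to within 0.4 kcal/mol in at least four cases in five: the margin to keep. Here: 7.2 kcal/mol by the sum, 7.2 kcal/mol by the calculation: 0.0 kcal/mol apart, inside the margin.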